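`CC(=O)OC[N+:1](=[CH2:4])[B-:8](F)(F)[CH2:9]/[CH:5]=[CH:6]/C`

An acetoxymethyl group sits on N1, two fluorine atoms on B8 and a methyl group on C6 in the reaction as drawn: `CC(=O)OC[N+:1](=[CH2:4])[B-:8](F)(F)[CH2:9]/[CH:5]=[CH:6]/C>>CC(=O)OC[N:1]([CH2:4][C@H:6](C)[CH:5]=[CH2:9])[B:8](F)F`. The step drawn here, read from left to right, is a transfer of the allyl group from boron to the imine carbon within the adduct of an allylborane with an imine, over a ring of six, giving an aminoborane.

What is the molecule on the left? It is one species with formal charges on two bonded atoms: N1 bears the plus charge and B8 the minus charge. N1 has a double bond to the methylene carbon C4. B8 bears the allyl chain through C9, and the C5-C6 double bond of that chain is drawn trans.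

What is the molecule on the right? It is an aminoborane with no formal charge on N1 or on B8. C6 is a stereocentre, drawn with a defined configuration. C9, the carbon once bound to boron, is the terminal methylene of a vinyl group on C6.

Which bonds are new and which are gone? C6-C4 is the new bond, and it joins the former imine carbon to the methyl-bearing end of the allyl chain. C9-B8 breaks, and B8 ends with no bond to carbon.

Which double bonds change place as drawn? C5-C9 rises to a double bond, C6-C5 drops to a single bond, and N1-C4 drops to a single bond.

The geometries, the harmonic frequencies and the energies all come from one level, B3LYP-D3(BJ)/def2-SVP in the gas phase; throughout this class one molecule becomes another; for both reaction energies the reactant side's energy is taken off the product side's: a difference between the reactant and the product, each at its lowest located minimum. The electronic reaction energy of this step, -26.8 kcal/mol, becomes -24.6 kcal/mol with zero-point energy: the correction amounts to +2.2 kcal/mol. Every vibration keeps some energy even at absolute zero, its zero-point energy, and the correction is the change of that energy; as many molecules leave as entered, and what changes is how stiff the vibrations are. Over 17,607 computed steps of every class in which one molecule becomes another (up to 26 non-hydrogen atoms), the corrections centre on a median of 0.0 kcal/mol, with four in five between -0.9 kcal/mol and +1.9 kcal/mol; where no class is known, the rule by the count of molecules adds nothing to the electronic reaction energy; keep a margin of 1.9 kcal/mol. Among 192 counted steps of this class the median correction is +1.8 kcal/mol; +1.5 kcal/mol to +2.1 kcal/mol holds four in five; this step's own correction lies over that range. The class's rule gives a further step's reaction energy with zero-point energy as its electronic reaction energy plus 1.8 kcal/mol, and its margin is 0.3 kcal/mol, that range's farthest reach from its median, which covers at least four in five of the counted steps; both margins are on the correction between the two kinds of energy, neither on the level's own error. Here the rule by the count of molecules leaves -26.8 kcal/mol as it stands, and the calculation gives -24.6 kcal/mol: a gap of 2.2 kcal/mol, outside that rule's margin of 1.9 kcal/mol. The class's rule on this step: -26.8 kcal/mol plus 1.8 kcal/mol gives -25.0 kcal/mol, which lies 0.4 kcal/mol from the computed -24.6 kcal/mol, outside the class's margin of 0.3 kcal/mol; the nearer estimate is the class's.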